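Which bonds change, and between which atoms, in the step `C[C:6]1=[C:9](O)C[N:1](C)[C:7]1=[O:8]>>C[C:6](=[C:7]=[O:8])[C:9]1(O)C[N:1]1C`?

The bond N1-C9 has to be made and the bond N1-C7 has to be broken; these are the one bond that forms and the one bond that breaks in this step. Alongside them, C9-C6 drops to a single bond and C7-C6 rises to a double bond. Steps of two public data sets, computed anew, with the same pattern of forming, breaking and order-changing bonds between the same elements make up its class.

Now take the reactant, `C[C:6]1=[C:9](O)C[N:1](C)[C:7]1=[O:8]`, and walk round its ring. It is a five-membered cyclic amide, and its ring runs from N1 to the carbonyl carbon C7, on to C6, on to C9, through a methylene carbon and back to N1. C6 and C9 share the ring's double bond. C6 carries a methyl group, C9 carries a hydroxyl group, and C7 carries the carbonyl oxygen O8. N1 carries a methyl group beside its two ring bonds. None of the reacting atoms bears a hydrogen, and the structure as drawn has no formal charges.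

The methylene carbon is bound to N1 and to C9 on both sides of the arrow, and it is an unlabelled spectator. At the saddle point, four of the five labelled atoms, N1, C7, C6 and C9, form a ring, and C7-O8 lies outside it.

The product, `C[C:6](=[C:7]=[O:8])[C:9]1(O)C[N:1]1C`, is an isomer of the reactant with two new features. One is a three-membered ring of N1, C9 and the methylene carbon, an aziridine, with the hydroxyl group still on C9. The other is a ketene: C7 now bears two double bonds, one to C6 and one to O8, and C6 keeps its methyl group and its bond to C9, now single.

Barriers from the minimum at the reactant end of the path, in electronic energy, in the gas phase, on geometries optimised at B3LYP-D3(BJ)/def2-SVP. At B3LYP/def2-SVP this step's barrier is 76.7 kcal/mol, at B3LYP-D3(BJ)/def2-SVP 76.6 kcal/mol: a move by -0.1 kcal/mol. Of its class 181 steps are computed alike: for them that move has a median of -0.4 kcal/mol, and eight of ten lie between -1.1 kcal/mol and +0.1 kcal/mol: this step lies inside that span. A small median move, -0.4 kcal/mol: what counts on a next step of this class computed alike is the allowance, 0.7 kcal/mol around the barrier at B3LYP/def2-SVP with the median added: it held in eight of ten or more of these steps. For this step the sum is 76.3 kcal/mol and the barrier at B3LYP-D3(BJ)/def2-SVP 76.6 kcal/mol: 0.3 kcal/mol apart, within the allowance; without the median added the miss is 0.1 kcal/mol; this step is itself among the 181 steps counted.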